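Bonds to make and break in `CC(=O)[N-:4][N+:6](C)=[CH2:2].C[C:7]#[CH:9]>>CC(=O)[N:4]1[N:6](C)[CH2:2][C:7](C)=[CH:9]1`: C2-C7 and N4-C9 form, and no bond breaks outright. As drawn, from left to right, this step is a 1,3-dipolar cycloaddition of an azomethine imine to an alkyne. One molecule is `[CH2:2]=[N+:6](C)[N-:4]C(C)=O`, whose reacting part is the chain C2, N6, N4. C2 is a methylene end, doubly bonded to N6. N6 bears a methyl group and the formal positive charge. N4 is bonded to N6, bears the formal negative charge and carries an acetyl group. The partner is propyne, `[CH:9]#[C:7]C`, with its triple bond between C7 and C9. C7 bears a methyl group, and C9 is the terminal carbon with its one hydrogen. In the product `CC(=O)[N:4]1[CH:9]=[C:7](C)[CH2:2][N:6]1C`, the new bond C2-C7 joins the methylene end to the methyl-bearing alkyne carbon, and the new bond N4-C9 joins the acetyl-bearing nitrogen to the terminal carbon. This closes a ring of five atoms: N4, N6, C2, C7, C9. C2-N6 drops to a single bond, and C7-C9 drops to a double bond. The product carries no formal charges. A barrier is counted from the separated molecules; a solvent model enters by single points alone, on the geometries optimised in the gas phase; the barriers told here are electronic energies, all at B3LYP-D3(BJ)/def2-SVP. The barrier of this step is 8.7 kcal/mol in the gas phase, 11.0 kcal/mol in a conductor-like polarizable continuum model of acetonitrile; the shift with the change of medium is +2.3 kcal/mol. Among the steps counted for the class, 187 in all, the median shift of the barrier is +3.1 kcal/mol; eight of ten lie between +1.7 kcal/mol and +5.7 kcal/mol; this step, itself counted, lies within that span. Where a further step of this class comes in, add 3.1 kcal/mol to its barrier in the gas phase to estimate the one in the conductor-like model of acetonitrile, the margin being 2.6 kcal/mol (so far does the span reach from its median); the margin takes up the spread of the shift: how near a continuum model comes to a real solvent is another matter; more than half of the median shift is margin here (2.6 kcal/mol of 3.1 kcal/mol): the direction carries to a further step, the size much less so. Taking this step as the case, 8.7 kcal/mol plus 3.1 kcal/mol is 11.8 kcal/mol, beside 11.0 kcal/mol computed in the conductor-like model of acetonitrile, so that 0.8 kcal/mol lies between the two, inside the margin; without the 3.1 kcal/mol of the rule the gap is 2.3 kcal/mol.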